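Two bonds have to be made and none breaks outright in `COC(=O)[C:9](S(C)(=O)=O)=[N+:2]=[N-:7].c1coc(C[C:1]#[CH:5])n1>>COC(=O)[C@@:9]1(S(C)(=O)=O)[N:2]=[N:7][CH:5]=[C:1]1Cc1ncco1`: C9-C1 forms between the carbon end of the diazo group and the inner carbon of the alkyne, and N7-C5 forms between the outer nitrogen of the diazo group and the terminal carbon of the alkyne. One molecule is a diazo compound, in which C9 is double-bonded to N2, N2 carries the formal positive charge and N7 carries the formal negative charge. C9 bears no hydrogen; its two substituents are a methyl ester, joined through the carbonyl carbon, and a methylsulfonyl group, joined through sulfur. The other molecule is a terminal alkyne, in which C1 is triple-bonded to C5 and C5 bears a hydrogen. C1 bears a methylene group, which links it to an oxazole ring at the ring carbon lying between oxygen and nitrogen. In the same step, C9-N2 drops to a single bond and C1-C5 drops to a double bond. The product holds a new ring of five atoms with no formal charge on N2 or N7, and C9 is now a saturated ring carbon and a stereocentre as drawn. This reaction's class has a card (a summary in numbers, counted over reactions of one class), which rests on 44 reactions of our own computing; each is, as drawn, a 1,3-dipolar cycloaddition of a diazo compound to an alkyne; without exception they pair a diazo compound with a terminal alkyne; the card takes, of each reaction, the path that bonds the substituted carbon of the alkyne to the carbon end of the dipole. The setting: electronic energy, ωB97M-V/def2-TZVP//B3LYP-D3(BJ)/def2-SVP, the gas phase; a barrier is measured from the separated molecules. 15.3 kcal/mol is the card's median barrier, and 12.3 kcal/mol to 18.8 kcal/mol holds eight of ten of its barriers. With each member left out in turn, the median of the others misses its barrier by 2.6 kcal/mol on the mean and comes within two kcal/mol for 55% of them. For this reaction, left out of the count, the card says 15.0 kcal/mol. Computed, this reaction's barrier comes to 22.7 kcal/mol. Against the card's middle eight tenths this barrier lies over the span's upper end. The estimate stands 7.7 kcal/mol too low, which is larger than the 2.6 kcal/mol that the card errs by on the mean. At the saddle point, C9-C1 spans 2.24 Å to 2.34 Å over the card's middle eight tenths, is estimated at 2.27 Å and calculated at 2.31 Å; N7-C5 spans 2.12 Å to 2.33 Å over the card's middle eight tenths, is estimated at 2.30 Å and calculated at 2.14 Å.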